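`C[C:4](=O)[O:7][C:6](C)=[C:1](C)C`

Ring first: at the saddle point of this step the reacting atoms C4, O7, C6 and C1 make a ring of four atoms. The step as drawn: `C[C:4](=O)[O:7][C:6](C)=[C:1](C)C>>C[C:4](=O)[C:1](C)(C)[C:6](C)=[O:7]`. The class of this step gathers steps that start from one molecule, drawn from a public data set and recomputed at one level, in each of which, as here, a carbon-carbon bond forms, a carbon-oxygen bond breaks, a carbon-oxygen single bond becomes a double bond and a carbon-carbon double bond becomes a single bond. The class takes in which changing bonds share an atom and leaves out all else in a structure; in size the members go up to 10 non-hydrogen atoms.

The reactant `C[C:4](=O)[O:7][C:6](C)=[C:1](C)C` is an enol acetate, a neutral open-chain molecule with no formal charge on any atom. C4 is the acetyl carbon: it bears a methyl group and a carbonyl oxygen, and its remaining bond goes to O7. O7 is the bridging oxygen, bonded to C4 on one side and to C6 on the other. C6 carries a methyl group and a double bond to C1, and C1 carries two methyl groups. None of the four reacting atoms has a hydrogen on it. Reactant and product are isomers, so this is a rearrangement of a single molecule. In the step, C4-C1 forms and C4-O7 breaks. The acetyl group goes from oxygen to carbon. C6-O7 rises to a double bond and C6-C1 drops to a single bond. The product `C[C:4](=O)[C:1](C)(C)[C:6](C)=[O:7]` is a diketone: C1 is now a quaternary carbon bonded to two carbonyl carbons, C4 and C6, and O7 is the carbonyl oxygen of C6.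

In this class one molecule passes through the saddle point; level, geometries and harmonic frequencies: B3LYP-D3(BJ)/def2-SVP; an ideal gas, 298.15 K, 1 atm; barriers count from the minimum at the reactant end of the path. To the electronic barrier are added the changes in zero-point energy and thermal enthalpy and the entropy term, which is minus the temperature times the change in entropy. In electronic energy the barrier is 43.8 kcal/mol, in free energy 43.5 kcal/mol: this step's correction comes to -0.3 kcal/mol. Four in five of 79 counted steps of the class show a correction from -3.5 kcal/mol to -0.3 kcal/mol, median -1.8 kcal/mol; this step's correction lies at the upper end of that range. With only the electronic barrier of a further step in hand: take off 1.8 kcal/mol, keep 1.7 kcal/mol as margin; at least four of five counted steps lay inside. Here: 42.0 kcal/mol with the median correction, 43.5 kcal/mol by the calculation: 1.5 kcal/mol apart, inside the margin.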